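In `Fc1ccc([N:4]=[N+:6]=[N-:3])cc1.c1ccc([N:8]=[C:5]=[S:9])cc1>>Fc1ccc(-[n:4]2[n:6][n:3]/[c:5](=[N:8]\c3ccccc3)[s:9]2)cc1`, the left-hand partner is an aryl azide: N4 carries the benzene ring, whose fluorine stands para to N4, N6 is the middle atom of the azide chain, and N3 is its terminal nitrogen. The formal charges sit on this chain, plus on N6 and minus on N3. The right-hand partner is an isothiocyanate, with C5 joined by double bonds to N8 and S9. A phenyl ring sits on N8, and S9 is the terminal atom of this chain. As drawn, from left to right, this step is a 1,3-dipolar cycloaddition of an organic azide to an isothiocyanate. This way round at the carbon-sulfur double bond is computed here as a rival to the others; whether partners of these two kinds take it in an experiment is not said here.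

Comparing the two sides of the arrow gives the changes. Two bonds form, N4-S9 and N3-C5, and S9-C5 and N4-N6 each drop to a single bond. The new bonds join the two ends of the azide chain, N4 and N3, to the two ends of the carbon-sulfur bond, S9 and C5. The product as drawn holds a ring of five members: three nitrogens, one carbon and one sulfur. Inside this ring, N4 is bonded to N6 and S9, and C5 is bonded to N3 and S9. N6 lies between N4 and N3 in the ring as it lay in the chain, so all three azide nitrogens stay linked in sequence. The fluorophenyl ring stays on N4, and outside the ring C5 carries N8, which still holds its phenyl ring.

What follows is electronic energy at B3LYP-D3(BJ)/def2-SVP in the gas phase wherever nothing else is named, with each barrier counted from the complex of the two partners. By bond order is meant the Wiberg bond order in the IAO basis, by charge the IAO charge. Where does the transition state lie? The transition state lies at 38% of the stretch of the path in which the bonds change. The atoms to look at there are N4 and S9, and N3 and C5. 38% into the stretch of the path in which the bonds change, the electronic energy at B3LYP-D3(BJ)/def2-SVP in the gas phase stands at 36.0 kcal/mol above the complex of the two partners; N4-S9 is 2.43 Å long (bond order 0.31), N3-C5 is 1.81 Å long (0.54). How far have the bond changes come at this point? Judged by how far the bond changes have come at the transition state, 41% on average (under 40% early, over 60% late), the transition state is central; the per cent of the stretch says where it lies on the way, which is another measure. How high is the barrier of this step? The calculation gives a 36.0 kcal/mol barrier in electronic energy above the complex of the two partners at B3LYP-D3(BJ)/def2-SVP in the gas phase. Beside it stands a 40.3 kcal/mol barrier in electronic energy above the complex of the two partners at ωB97M-V/def2-TZVP//B3LYP-D3(BJ)/def2-SVP in the gas phase. The path has a single stage.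

Then the bonds to look at are N4-S9 and N3-C5. 98% into the stretch of the path in which the bonds change, the electronic energy at B3LYP-D3(BJ)/def2-SVP in the gas phase stands at 15.1 kcal/mol above the complex of the two partners; N4-S9 is 1.85 Å long (bond order 0.85), N3-C5 is 1.42 Å long (1.09). At 98% of that stretch the path is not yet at its end: the energy there lies 10.4 kcal/mol above the minimum at the product end of the path. The step carries a reaction energy in electronic energy between the minima at the two ends of the path at B3LYP-D3(BJ)/def2-SVP in the gas phase that comes to 4.7 kcal/mol.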